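`C1CC1[N+:8](=[CH2:1])[O-:2].C[C:4]1=[CH:7]C1`

A cyclopropyl group sits on N8 of the first molecule and a methyl group sits on C4 of the second, in the reaction `C1CC1[N+:8](=[CH2:1])[O-:2].C[C:4]1=[CH:7]C1>>C[C@@:4]12C[C@@H:7]1[CH2:1][N:8](C1CC1)[O:2]2`. As drawn, from left to right, this step is a 1,3-dipolar cycloaddition of a nitrone to an alkene. The ring that holds the reacting double bond sits under the dipole's middle atom, and the group on that ring's reacting carbon points away from that atom. In the nitrone, C1 is a methylene end, N8 carries the formal positive charge, and O2 carries the formal negative charge. In the alkene, the double bond C7-C4 lies in a three-membered ring, C7 bears one hydrogen, and a methylene group bridges C4 and C7. Two bonds form: C1-C7 joins the methylene end to the hydrogen-bearing carbon, and O2-C4 joins the oxygen to the methyl-bearing carbon. C1-N8 drops to a single bond, and C7-C4 drops to a single bond. The product `C[C@@:4]12C[C@@H:7]1[CH2:1][N:8](C1CC1)[O:2]2` carries no formal charges. In it, N8 is bonded to C1, O2 and the cyclopropyl group. C4 has bonds to oxygen and three carbons, C7 has bonds to three carbons and one hydrogen, and both are drawn as stereocentres. Barriers are heights above the separated molecules; one level serves throughout, B3LYP-D3(BJ)/def2-SVP, and the energies are electronic; no structure was relaxed in a solvent model: each such model acts on the gas-phase geometries as they are. For this step a barrier of 2.2 kcal/mol in the gas phase stands beside one of 3.4 kcal/mol in a conductor-like polarizable continuum model of toluene, a shift of +1.2 kcal/mol with the change of medium. Among the steps counted for the class, 489 in all, this change of medium moves the barrier by +1.6 kcal/mol in the median; +0.9 kcal/mol to +2.4 kcal/mol covers eight of ten steps; this step does not belong to those counted and lies within that span. Turning to a further step of this class, add 1.6 kcal/mol to the value in the gas phase, and the result estimates that step's barrier in the conductor-like model of toluene; the margin that goes with the estimate is 0.8 kcal/mol (so far does the span reach from its median); no error of a continuum model is in that margin, only the spread of the shift. This step's barrier by the rule is 2.2 kcal/mol plus 1.6 kcal/mol, which is 3.8 kcal/mol; the barrier computed in the conductor-like model of toluene is 3.4 kcal/mol, and that leaves 0.4 kcal/mol, inside the margin; the barrier in the gas phase, left as it is, lies 1.2 kcal/mol from the value computed in the conductor-like model of toluene.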